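`[C@H](OC(c1cn2CCN([N:3]3[CH2:5][CH2:2][O:6][CH2:4][CH2:1]3)C(c2c1C)=O)=O)(C)C(C)(C)C`

The part that moves is the morpholine ring, C1-C4-O6-C2-C5-N3, which joins the rest of the molecule through N3 alone: `[C@H](OC(c1cn2CCN([N:3]3[CH2:5][CH2:2][O:6][CH2:4][CH2:1]3)C(c2c1C)=O)=O)(C)C(C)(C)C`. No bond forms or breaks: this is a morpholine ring passing out of its chair. In this ring O6 stands opposite N3, the bridges C1-C4 and C5-C2 lie on either side of the axis through those atoms, and all four carbons are bare methylene groups. The origin of the geometries and energies is OrbMol v2 (a neural network potential). N3 carries the ring's sole substituent, for it is bonded directly to the amide nitrogen of a lactam ring, giving a nitrogen-nitrogen link. The lactam carbonyl group lies on one side of that link and a methylene group on the other. The lactam ring is fused to a pyrrole, which bears a methyl group and an ester; the alkyl end of the ester is a stereocentre holding a methyl group and a tert-butyl group. All of this lies beyond N3, at a distance from the folding atoms.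

The drawing leaves several questions open. Which form does the ring reach on leaving the chair? What becomes of the geometry at N3 along the way? How far does the ring pucker change? What does the journey cost, and where does it end in energy?

From the chair the ring moves to a boat-like form. At the top the total of the bond angles around N3 comes to 348°; it is about 350° in the chair and about 340° in the boat-like form. The total pucker of the ring moves from 0.53 Å through 0.58 Å at the top to 0.74 Å. These are the shapes at the three points of the path. The potential was fitted to ωB97M-V in def2-TZVPD. The same three points now supply the energies. Gas-phase electronic energy is meant, measured from the starting form, except where stated. Reaching the top takes a barrier of 4.8 kcal/mol in electronic energy, and the same climb carries a free energy barrier of 4.9 kcal/mol at 298 K (low modes after Grimme). One starting conformer underlies the barrier. The step ends 1.2 kcal/mol above its start in electronic energy. In free energy at 298 K the end lies at 1.1 kcal/mol against the start. The boat-like form faces a barrier of 3.6 kcal/mol in electronic energy for the way back. This is the first leg of a ring inversion; the way on to the other chair was not computed.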